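What could the forecaster see, and what could it not? The forecaster reasoned from the drawn structures and from the bonds that change, and it reasoned with no number of any calculation in hand. Anyone can start from the same drawing: `O=C1CC[N+:8](=[CH2:1])[N-:5]1.C/[CH:9]=[CH:3]\CC#N>>C[C@@H:9]1[CH2:1][N:8]2CCC(=O)[N:5]2[C@@H:3]1CC#N`.

As drawn, from left to right, this step is a 1,3-dipolar cycloaddition of an azomethine imine to an alkene.

Partner A is `[CH2:1]=[N+:8]1CCC(=O)[N-:5]1`, which bears C1, N5 and N8, and partner B is `C/[CH:9]=[CH:3]\CC#N`, which bears C3 and C9.

What does the drawing itself settle? In partner A the carbon C1 stands outside the ring, joined by a double bond to N8, which carries the positive charge. N5 is bonded to N8 and to the carbonyl carbon, and it carries the negative charge. In partner B a double bond joins C9 and C3, with the methyl group on C9 and a methylene bearing the cyano group on C3. C1-C9 forms and N5-C3 forms, while C1-N8 drops to a single bond and C9-C3 drops to a single bond. The product as drawn holds two five-membered rings that share a nitrogen-nitrogen bond.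

From there the forecaster went on alone. The forecaster argued that the alkene would be only weakly activated, with the cyano group one carbon removed from the double bond. It reasoned that substituents on both reacting carbons should raise the barrier. The forecaster thought that the carbon end of the dipole would be the more reactive one, and that the nitrogen end was tied up in a delocalized amide. The forecaster expected the forming carbon-carbon bond to be the shorter of the two at the saddle point. It concluded that the transition state would stand central between reactants and product. The forecaster guessed one figure for the barrier and one length for each forming bond.

Each of those claims needs its own test. Is there a stop on the way from the partners to the ring? Along the path the bonds change in one stage.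

How far apart, then, do the reacting ends stand at the saddle point? The optimised structure has C1-C9 measuring 2.10 Å at the transition state. The forecast of 2.20 Å for C1-C9 turned out 0.10 Å too long, which counts as a hit. The nitrogen end of the dipole meets its carbon with N5-C3 measuring 2.27 Å. The forecast of 2.40 Å for N5-C3 turned out 0.13 Å too long, which counts as a hit.

A distance needs a yardstick. The finished ring has C1-C9 measuring 1.54 Å at the product end of the path and N5-C3 measuring 1.45 Å.

Yet a distance says where atoms stand, and what has to be known next is how much bonding exists between them. By bond order is meant the Wiberg bond order in the IAO basis, by charge the IAO charge, at B3LYP-D3(BJ)/def2-SVP. The saddle point carries a bond order of 0.44 for C1-C9 at the transition state and a bond order of 0.30 for N5-C3. The two old double bonds show a bond order of 1.34 for C1-N8 and a bond order of 1.46 for C9-C3.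

How far along their whole change do those new bonds stand? C1-C9 stands at 45% of its change in bond order, and N5-C3 stands at 30% of its change in bond order. The two forming bonds have made 38% of their change in bond order on average. The blind forecast that the transition state would be central does not hold: the saddle point is early.

Has charge passed from one partner to the other by that point? The computed structure has a net charge of -0.01 e on partner A at the transition state and a net charge of 0.01 e on partner B at the transition state.

And which pairing of frontier orbitals has the narrower gap? The gap from the HOMO of partner A to the LUMO of partner B at B3LYP-D3(BJ)/def2-SVP, 6.0 eV, is larger than the gap from the HOMO of partner B to the LUMO of partner A at B3LYP-D3(BJ)/def2-SVP, 5.7 eV.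

That leaves the energies, and before any of them the terms on which they are stated must be clear. Energies are given in electronic energy at ωB97M-V/def2-TZVP//B3LYP-D3(BJ)/def2-SVP in the gas phase and a barrier is counted from the separated molecules, unless something else is named. This step's numbers are for its endo transition state, which lies above the exo one.

What lies between the two ends of the step? The calculation arrives at a reaction energy of -48.6 kcal/mol in electronic energy between the separate, relaxed molecules of the two sides at ωB97M-V/def2-TZVP//B3LYP-D3(BJ)/def2-SVP in the gas phase.

What must be paid to reach the saddle point? Bending the partners into shape has its price, and the electronic distortion energy of partner B at B3LYP-D3(BJ)/def2-SVP in the gas phase, 12.9 kcal/mol, is smaller than that of partner A, 15.1 kcal/mol. Against that price stands an electronic interaction energy of -25.4 kcal/mol between the two distorted partners at the transition state at B3LYP-D3(BJ)/def2-SVP in the gas phase. The 15.1 kcal/mol of electronic energy to distort partner A, the 12.9 kcal/mol of electronic energy to distort partner B and the electronic interaction energy of -25.4 kcal/mol between them add up to the barrier of 2.6 kcal/mol in electronic energy above the separated molecules at B3LYP-D3(BJ)/def2-SVP in the gas phase.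

One height is still open, the one by which the step is judged. The computed climb is a barrier that comes to 8.8 kcal/mol in electronic energy above the separated molecules at ωB97M-V/def2-TZVP//B3LYP-D3(BJ)/def2-SVP in the gas phase. The blind forecast of 19.5 kcal/mol for the barrier in electronic energy above the separated molecules at ωB97M-V/def2-TZVP//B3LYP-D3(BJ)/def2-SVP in the gas phase turned out 10.7 kcal/mol too high.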